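I begin with what the forecaster could see: the structures and the bonds that change. It could see no number from the calculation.

The reaction as drawn is `Fc1c(F)c(F)c([C:9]2=[CH:1][CH:7]=[CH:3][C@@H:6]2[SiH3:2])c(F)c1F>>Fc1c(F)c(F)c([C@@:9]2([SiH3:2])[CH:1]=[CH:7][CH:3]=[CH:6]2)c(F)c1F`.

I read the left side. The drawn ring with the silyl group has five carbon atoms. C6 is the saturated ring carbon. It bears a hydrogen and the silyl group, whose silicon is Si2. C9 is its ring neighbour and bears the pentafluorophenyl group. The drawn double bonds are C9-C1 and C7-C3.

Now the right side. Si2 is bonded to C9, so C9 bears both the silyl group and the aryl ring. C6 keeps its hydrogen. The drawn double bonds are C1-C7 and C6-C3. So Si2-C9 forms and Si2-C6 breaks. C1-C7 and C6-C3 each rise to a double bond. C9-C1 and C7-C3 each drop to a single bond.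

The step drawn here, read from left to right, is a [1,5]-sigmatropic shift of a silyl group around a cyclopentadiene ring.

What would somebody expect from that drawing? The forecaster reasoned that the aryl ring on C9 would lose its conjugation with the diene in the product. It expected the product to lie above the reactant. It reasoned that this would push the transition state toward the product side. It thought the aryl group would stabilize negative charge building on C9. That should lower the barrier somewhat. The forecaster judged that its barrier would come from balancing these two effects. It pictured the silicon bridging C6 and C9. Both partial bonds should be stretched beyond a normal silicon-carbon single bond. The forming bond to C9 should be somewhat more developed than the breaking bond to C6. The forecaster concluded that the transition state would be late.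

I go to the calculation now, and I take the breaking bond. The path opens with an Si2-C6 distance of 1.92 Å at the reactant end of the path. The optimised saddle point has an Si2-C6 distance of 2.23 Å at the transition state. The forecast of 2.35 Å for Si2-C6 came out 0.12 Å too long, which counts as a hit.

Now the forming bond. The same saddle point has an Si2-C9 distance of 2.15 Å. The forecast of 2.25 Å for Si2-C9 came out 0.10 Å too long, which counts as a hit. The path closes with an Si2-C9 distance of 1.96 Å at the product end of the path. I set the two partial bonds side by side. Si2-C6 at the transition state, 2.23 Å, is longer than Si2-C9, 2.15 Å.

Next I ask how far the electrons have moved. The charges are IAO charges and the bond orders are of Wiberg's kind, in the IAO basis, at B3LYP-D3(BJ)/def2-SVP. On silicon I read 0.65 e on Si2 at the reactant end of the path and then 0.68 e on Si2 at the transition state. On the carbon it leaves I read -0.36 e on C6 at the reactant end of the path and then -0.23 e on C6 at the transition state.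

I turn to the bonds at the saddle point. The two partial bonds carry an Si2-C9 bond order of 0.45 and an Si2-C6 bond order of 0.36. Around the ring I read a C6-C3 bond order of 1.42 and a C1-C7 bond order of 1.52. Two other ring bonds stand at a C9-C1 bond order of 1.24 and a C7-C3 bond order of 1.37.

How far has the shift come? Si2-C9 stands at 59% of its change in bond order, and Si2-C6 stands at 59% of its change in bond order. Si2-C6 and Si2-C9 are about equally far along at the transition state. The path runs in one stage. The blind forecast that the transition state would be late does not hold: this is a central transition state.

Now the energies, and I fix their convention. Barriers are counted from the minimum at the reactant end of the path; unless something else is named they are given in free energy (low modes after Grimme, 1 M), in the gas phase, at ωB97M-V/def2-TZVP//B3LYP-D3(BJ)/def2-SVP. Between the two ends the calculation has a reaction energy in free energy (low modes after Grimme, 1 M) between the minima at the two ends of the path at ωB97M-V/def2-TZVP//B3LYP-D3(BJ)/def2-SVP in the gas phase that comes to 7.0 kcal/mol.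

What does a continuum medium do to the climb? Going from the gas phase to the SMD (solvation model based on density) continuum model of acetonitrile at B3LYP-D3(BJ)/def2-SVP, in electronic energy, moves the barrier, counted from the reactant at its lowest located minimum, by 0.1 kcal/mol, which counts as about the same. Going from the gas phase to the SMD (solvation model based on density) continuum model of toluene at B3LYP-D3(BJ)/def2-SVP, in electronic energy, moves the barrier, counted from the reactant at its lowest located minimum, by 0.2 kcal/mol, which counts as about the same.

I take the barrier itself across the methods. With the saddle point and the minima on both sides kept as optimised at B3LYP-D3(BJ)/def2-SVP, the barrier in free energy (low modes after Grimme, 1 M) above the minimum at the reactant end of the path in the gas phase comes to 18.2 kcal/mol at B3LYP-D3(BJ)/def2-SVP, 18.6 kcal/mol at B3LYP-D3(BJ)/def2-TZVP, 15.9 kcal/mol at PBE0-D3(BJ)/def2-SVP, 18.0 kcal/mol at ωB97X-D/def2-TZVP and 15.9 kcal/mol at ωB97M-V/def2-TZVP. The blind forecast of 16.0 kcal/mol for the barrier in free energy (low modes after Grimme, 1 M) above the minimum at the reactant end of the path at ωB97M-V/def2-TZVP//B3LYP-D3(BJ)/def2-SVP in the gas phase came out 0.1 kcal/mol too high, which counts as a hit.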